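The groups at the reacting atoms of `FC(F)(F)[C:6]([O:2][C@H:8](Cc1ccccc1)[CH:5]=[CH2:1])=[NH:9]>>FC(F)(F)[C:6](=[O:2])[NH:9][CH2:1]/[CH:5]=[CH:8]\Cc1ccccc1` are a trifluoromethyl group on C6 and a benzyl group on C8.

The step drawn here, read from left to right, is a [3,3]-sigmatropic rearrangement of an allylic imidate to an amide (the Overman type).

The reactant `[CH2:1]=[CH:5][C@@H:8](Cc1ccccc1)[O:2][C:6](=[NH:9])C(F)(F)F` has C6 double-bonded to N9, which carries one hydrogen, and single-bonded to O2. O2 links C6 to C8. C8 is a stereocentre as drawn: it bears one hydrogen, the benzyl group and a vinyl group made up of C5 and C1, with C1 as the methylene end.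

The product `[O:2]=[C:6]([NH:9][CH2:1]/[CH:5]=[CH:8]\Cc1ccccc1)C(F)(F)F` is an amide. C6 is its carbonyl carbon, O2 is the carbonyl oxygen, and N9 links C6 to C1. From N9 the chain runs through C1 and C5 to C8, and the double bond between C5 and C8 is drawn cis, with C1 and the benzyl group on the same side. C8 now bears one hydrogen and the benzyl group and is no longer a stereocentre.

The bond N9-C1 forms, and the bond O2-C8 breaks. C6-O2 rises to a double bond, and N9-C6 drops to a single bond. C8-C5 rises to a double bond, and C5-C1 drops to a single bond. At the saddle point the reacting atoms form a ring of six atoms, in a chair shape.

The structures are the gas-phase ones throughout, and a solvent model is laid on them in single-point calculations; each barrier stands above the reactant at its lowest located minimum; barriers are told in electronic energy, at B3LYP-D3(BJ)/def2-SVP. This step has a barrier of 34.4 kcal/mol in the gas phase and one of 32.9 kcal/mol in a conductor-like polarizable continuum model of toluene, a shift of -1.5 kcal/mol with the change of medium. In the class as counted, 395 steps, this change of medium moves the barrier by -1.0 kcal/mol in the median; -1.7 kcal/mol to -0.2 kcal/mol covers eight of ten steps; this step is one of the counted; it lies within that span. Should a further step of the class come up, the barrier in the conductor-like model of toluene is estimated as the one in the gas phase less 1.0 kcal/mol, the margin being 0.8 kcal/mol (so far does the span reach from its median); the margin is on the shift alone, not on how true the continuum model is; more than half of the median shift is margin here (0.8 kcal/mol of 1.0 kcal/mol): the direction carries to a further step, the size much less so. Taking this step as the case, 34.4 kcal/mol less 1.0 kcal/mol is 33.4 kcal/mol, and the calculation in the conductor-like model of toluene has 32.9 kcal/mol, and that leaves 0.5 kcal/mol, inside the margin; with nothing taken off the gap would be 1.5 kcal/mol.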